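Let us put the two partners side by side and read them as drawn. The first is `C=C[C:5]#[N+:4][O-:7]`: a vinyl group sits on C5, C5 is triply bonded to N4, N4 carries the formal positive charge and O7 the formal negative one. The second is `COC(=O)[C:6](Br)=[CH2:1]`: C6 bears both a bromine and the methyl ester group, and its neighbour C1 is a plain methylene end. The product is `C=C[C:5]1=[N:4][O:7][CH2:1][C@:6]1(Br)C(=O)OC`, a ring of five atoms in which C5, N4, O7, C1 and C6 follow one another.

We can list the bookkeeping from the drawings alone. C5-C6 forms, and it joins the carbon with the vinyl group to the carbon with bromine and ester. O7-C1 forms, and it joins the oxygen to the methylene end. C5-N4 drops to a double bond, and C6-C1 drops to a single bond. C6 ends up with four different neighbours, so it becomes a stereocentre. At the transition state the reacting atoms form a ring of five atoms, with the ester carbonyl group s-cis to the reacting C6-C1 double bond.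

What is open? How do the two new bonds stand relative to each other along the path? Where on the path does the transition state lie? And how high is the climb?

We need conventions to go on: bond orders are Wiberg bond orders in the IAO basis, and the level is B3LYP-D3(BJ)/def2-SVP in the gas phase and the energies are given in electronic energy, unless something else is named; a barrier is counted from the complex of the two partners.

We walk from the reactant end. The thing to watch is the pair of gaps, carbon to carbon on one side and oxygen to carbon on the other. Near the middle of the stretch, at 49% of the stretch of the path in which the bonds change the electronic energy at B3LYP-D3(BJ)/def2-SVP in the gas phase is 14.3 kcal/mol above the complex of the two partners, with C5-C6 at 2.12 Å (bond order 0.42), O7-C1 at 2.03 Å (0.44).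

Where is the saddle point on this scale? In the calculation, the transition state comes at 38% of the stretch of the path in which the bonds change. For its height we find a barrier of 15.8 kcal/mol in electronic energy above the complex of the two partners at B3LYP-D3(BJ)/def2-SVP in the gas phase. With the second functional on the same geometry we get a barrier of 17.8 kcal/mol in electronic energy above the complex of the two partners at ωB97M-V/def2-TZVP//B3LYP-D3(BJ)/def2-SVP in the gas phase.

Now we move on toward the product end and look again at the same two contacts, which are by now the two ring bonds flanking C6 and C1, and at the energy relative to our starting complex. Close to the end, at 96% of the stretch of the path in which the bonds change the electronic energy at B3LYP-D3(BJ)/def2-SVP in the gas phase is 24.4 kcal/mol below the complex of the two partners, with C5-C6 at 1.61 Å (bond order 0.92), O7-C1 at 1.56 Å (0.87).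

That leaves the question of sequence between the carbon-carbon and the oxygen-carbon bond, and the computed bond orders settle it: along the path O7-C1 and C5-C6 change together.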